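One bond has to form and one has to break in `C[C:9](=O)[O:8]/[C:6](C)=[CH:4]\[C:1](C)=[N:3]\c1ccco1>>C[C:9](=O)[N:3](c1ccco1)/[C:1](C)=[CH:4]\[C:6](C)=[O:8]`: N3-C9 forms and O8-C9 breaks. As drawn, from left to right, this step is a 1,5-shift of an acyl group from oxygen to nitrogen. On the left stands an enol acetate that is also an imine. Its acetyl group consists of the carbonyl carbon C9, a carbonyl oxygen and a methyl group, and it is attached through O8 to C6. C6 carries a methyl group and is double-bonded to C4, which bears one hydrogen. C4 is joined by a single bond to C1, which carries a methyl group of its own and is double-bonded to the imine nitrogen N3. The other substituent on N3 is a furan ring, attached through the ring carbon next to the ring oxygen. On the right stands an enamide that is also a methyl ketone. C9 passes from O8 to N3. N3 carries three carbons on the product side: C9, C1 and the furan ring carbon. N3-C1 drops to a single bond, and C1-C4 rises to a double bond. C4-C6 drops to a single bond, and C6-O8 rises to a double bond. O8 is the carbonyl oxygen of the ketone. One set of geometries, optimised at B3LYP-D3(BJ)/def2-SVP, serves both levels; a reaction energy is the difference between the reactant and the product, each at its lowest located minimum; all energies are electronic energies in the gas phase. This step's reaction energy is -4.7 kcal/mol at B3LYP-D3(BJ)/def2-SVP and -7.9 kcal/mol at ωB97M-V/def2-TZVP, a shift of -3.2 kcal/mol. Over 156 counted steps of this class, shifts run from +0.7 kcal/mol to +3.4 kcal/mol in eight cases of ten, with a median of +2.6 kcal/mol; this step, one of those counted, lies under that span. On a further step of the class, the class's rule gives its reaction energy at ωB97M-V/def2-TZVP as the one at B3LYP-D3(BJ)/def2-SVP plus 2.6 kcal/mol, with a margin of 1.9 kcal/mol, as far as that span reaches from the median; the margin tells how well the one level can stand in for the other in this class, not how accurate either is. For this step the rule yields -4.7 kcal/mol plus 2.6 kcal/mol, that is -2.1 kcal/mol; the calculation at ωB97M-V/def2-TZVP has -7.9 kcal/mol; 5.8 kcal/mol apart, outside the margin.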